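`CN(C)C(=O)[CH:8]=[N+:3]=[N-:7].COC[C:4]#[CH:2]>>COC[C:4]1=[CH:2][N:7]=[N:3][C@@H:8]1C(=O)N(C)C`

`[CH2:8]=[N+:3]=[N-:7].COC[C:4]#[CH:2]>>COC[C:4]1=[CH:2][N:7]=[N:3][CH2:8]1`

The two reactions drawn here belong to one class: read from left to right, each is a 1,3-dipolar cycloaddition of a diazo compound to an alkyne.

The single change between the two structures lies on C8: the dimethylcarbamoyl member has a dimethylcarbamoyl group there, joined through its carbonyl carbon, and the hydrogen member has a hydrogen atom in that place. In each diazo compound C8 is doubly bonded to N3, which carries the formal positive charge and is doubly bonded to N7, which carries the formal negative charge. The hydrogen member's diazo compound is diazomethane. The partner in both reactions is the same alkyne, methyl propargyl ether: C2 is its terminal carbon, with one hydrogen, and C4 its internal carbon, with the methoxymethyl group. Two bonds form, C8-C4 and N7-C2. No bond breaks outright: C8-N3 drops to a single bond, and C4-C2, a triple bond in the alkyne, is a double bond in the product. The changed group sits directly on C8, an atom that takes up one of the new bonds. Each product is a neutral five-membered ring of C8, N3, N7, C2 and C4. In the dimethylcarbamoyl member's product C8 is a stereocentre bearing one hydrogen and the dimethylcarbamoyl group; in the hydrogen member's product C8 is a methylene carbon.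

A gap is called only where it is larger than 1.0 kcal/mol; every barrier below is an electronic energy in the gas phase; for either member a barrier is the height above the separated molecules; the geometries come from B3LYP-D3(BJ)/def2-SVP for both levels.

The dimethylcarbamoyl member comes to a barrier of 20.3 kcal/mol at M06-2X/def2-TZVP, the hydrogen member to one of 17.2 kcal/mol; the gap is 3.1 kcal/mol, and the lower barrier is the hydrogen member's.

For the dimethylcarbamoyl member the barrier at ωB97M-V/def2-TZVP is 18.3 kcal/mol, for the hydrogen member it is 16.0 kcal/mol: the two lie 2.3 kcal/mol apart, and the hydrogen member has the lower barrier.

Going from M06-2X/def2-TZVP to ωB97M-V/def2-TZVP, the barrier of the dimethylcarbamoyl member moves by -2.0 kcal/mol, that of the hydrogen member by -1.2 kcal/mol; the gap between the two, counted as the hydrogen member's barrier less the dimethylcarbamoyl member's, changes from -3.1 kcal/mol to -2.3 kcal/mol, by 0.8 kcal/mol.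

Taking the counted pairs of the class together, 565 pairs of 490 reactions, 1.7 kcal/mol is the median size of a barrier's move and 0.2 kcal/mol that of a gap's; eight of ten gaps move by 0.5 kcal/mol or less; of the 436 pairs with a called gap at M06-2X/def2-TZVP the order is the same at ωB97M-V/def2-TZVP for 415, the other way round for none and too close to call for 21; this pair is one of those counted.

When a further pair of the class is taken up, carry the gap over from M06-2X/def2-TZVP to ωB97M-V/def2-TZVP unchanged and allow 0.5 kcal/mol, which covers eight cases of ten; a barrier by itself moves by 1.7 kcal/mol in the median, at least twice as far as a gap (0.2 kcal/mol); none of these numbers says how accurate either level is.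

Worked on this pair: a move of 0.8 kcal/mol, beyond the allowance of 0.5 kcal/mol; the pair's order holds: the hydrogen member has the lower barrier at M06-2X/def2-TZVP and at ωB97M-V/def2-TZVP.

How often such an estimate holds was counted on some computed cases of the class; for further cases it may hold less often.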